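What does a hydroxy group on the migrating nitrogen do to a four-membered fragmentation of an amide? The two reactants are `C=[C:9](C)[CH2:6][C:7](=[O:3])[NH:4]O` and `C=[C:9](C)[CH2:6][C:7]([NH2:4])=[O:3]`, and they differ in one group on N4: a hydroxy group in one, a hydrogen in the other. The labelled reaction of the hydroxy member is `C=[C:9](C)[CH2:6][C:7](=[O:3])[NH:4]O>>[O:3]=[C:7]=[CH2:6].C=[C:9](C)[NH:4]O`. In the reactant N4 is bonded to the carbonyl carbon C7, and C7 is bonded through the methylene carbon C6 to the alkene carbon C9. In the products N4 sits on C9, and C6, C7 and O3 make up `[CH2:6]=[C:7]=[O:3]`. Between these pictures N4-C9 forms, while C6-C9 breaks and N4-C7 breaks. The reacting atoms N4, C9, C6 and C7 form a ring of four atoms at the transition state. The varied group sits directly on an atom that gains one bond and gives up another. How high is each barrier? Which bonds at N4 respond to the change, and what charge does N4 carry?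

On the energies, barriers are counted from the reactant as the data set optimised it on its own; unless something else is named they are given in electronic energy, in the gas phase, at B3LYP-D3/TZVP. The energies are the RGD1 data set's own, at B3LYP-D3/TZVP; the set assigned each saddle point to its reaction with a trained classifier and reports no path followed from any of them at a DFT level; bond orders and charges are ours, at B3LYP-D3(BJ)/def2-SVP on the data set's geometries. For the barrier, the calculation finds that going from the hydrogen member to the hydroxy member lowers the barrier in electronic energy at B3LYP-D3/TZVP in the gas phase (above the reactant as the data set optimised it on its own) by 8.4 kcal/mol, from 93.8 kcal/mol to 85.4 kcal/mol.

The transition states are described by bond orders and charges: bond orders are Wiberg bond orders in the IAO basis and charges are IAO charges, at B3LYP-D3(BJ)/def2-SVP on the data set's geometries. The new bond at N4 is the one to ask about here: the share of its change in bond order that C9-N4 has made at the transition state of the hydrogen member, 58%, is smaller than the share of its change in bond order that N4-C9 has made at the transition state of the hydroxy member, 69%. Next is the bond that N4 gives up: the share of its change in bond order that C7-N4 has made at the transition state of the hydrogen member, 35%, and the share of its change in bond order that N4-C7 has made at the transition state of the hydroxy member, 39%, are about the same. The carbon-carbon bond of the ring lies away from the varied atom; computed shares are that C6-C9 has made 49% of its change in bond order at the transition state of the hydroxy member, and that C6-C9 has made 44% of its change in bond order at the transition state of the hydrogen member. Within the hydroxy member, N4-C9 is further along than C6-C9 at the transition state of the hydroxy member, and at the transition state of the hydroxy member, N4-C7 is less advanced than N4-C9. As to position, the transition state is central in both members.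

The charges come next, beginning with the substituted atom: the charge on N4 at the transition state of the hydrogen member, -0.35 e, is more negative than that at the transition state of the hydroxy member, 0.00 e. For its new bonding partner, the charge on C9 at the transition state of the hydrogen member, 0.17 e, and that at the transition state of the hydroxy member, 0.16 e, are about the same. For the two carbons that go into the ketene fragment, the charge on C6 at the transition state of the hydrogen member, -0.43 e, and that at the transition state of the hydroxy member, -0.43 e, are about the same, and the charge on C7 at the transition state of the hydrogen member, 0.43 e, and that at the transition state of the hydroxy member, 0.43 e, are about the same. What remains is the energy of each step: the reaction energy in electronic energy at B3LYP-D3/TZVP in the gas phase (between the molecules of the two sides, each as the data set optimised it on its own) for the hydroxy member, 35.2 kcal/mol, is lower than that for the hydrogen member, 37.6 kcal/mol.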